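`C/[CH:4]=[O+:5]/[O-:8].CC(C)/[CH:9]=[CH:3]/[N+](=O)[O-]`

What does swapping the isopropyl group on C9 for a methoxy group do to this cycloaddition?

Let us begin with what the drawing shows: `C/[CH:4]=[O+:5]/[O-:8].CC(C)/[CH:9]=[CH:3]/[N+](=O)[O-]>>CC(C)[C@@H:9]1[O:8][O:5][C@H:4](C)[C@H:3]1[N+](=O)[O-]`. The dipole `C/[CH:4]=[O+:5]/[O-:8]` carries a methyl group on C4, with O5 in the middle and O8 at the end of the chain. The isopropyl alkene is `CC(C)/[CH:9]=[CH:3]/[N+](=O)[O-]`, and the methoxy alkene is `CO/[CH:9]=[CH:3]/[N+](=O)[O-]`. In both alkenes, C3 bears the nitro group and C9 bears the group that varies. Two bonds form, C4-C3 and O8-C9, and they close a ring in which O5 stays bonded to O8. The change therefore sits directly on a reacting atom: C9 is the carbon that receives the new bond from O8.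

The forecaster reasoned that O8 would be the nucleophilic end of the dipole and that C4 would be the electrophilic end. The forecaster thought an isopropyl group on C9 would do little for that electronic match. It reasoned that the oxygen of a methoxy group would push density toward C3 and leave C9 more positive. Both shifts should suit the pairing of C4 with C3 and of O8 with C9. The forecaster expected the methoxy member to have the lower barrier, and it guessed a size for the gap.

The level is ωB97M-V/def2-TZVP//B3LYP-D3(BJ)/def2-SVP in the gas phase and the energies are given in electronic energy, unless something else is named; a barrier is counted from the separated molecules. The blind forecast that the methoxy member would have the lower barrier holds: the barrier in electronic energy above the separated molecules at ωB97M-V/def2-TZVP//B3LYP-D3(BJ)/def2-SVP in the gas phase for the isopropyl member, -8.0 kcal/mol, is higher than that for the methoxy member, -9.8 kcal/mol. On the size of the gap, the blind forecast of 3.0 kcal/mol for the gap by which the methoxy member would lie below the other, both barriers taken in electronic energy above the separated molecules at ωB97M-V/def2-TZVP//B3LYP-D3(BJ)/def2-SVP in the gas phase, came out 1.2 kcal/mol too large, which counts as a hit. From isopropyl to methoxy, the barrier in electronic energy above the separated molecules at ωB97M-V/def2-TZVP//B3LYP-D3(BJ)/def2-SVP in the gas phase of the methoxy member lies 1.8 kcal/mol below that of the isopropyl member.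

Now look inside each transition state, both of them of exo shape. By bond order is meant the Wiberg bond order in the IAO basis, at B3LYP-D3(BJ)/def2-SVP. The varied group stands on C9. The next bond to ask about is O8-C9, and its partner is C4-C3. The two members are about the same in the mean share of their change in bond order that the two forming bonds have made, the share of its change in bond order that C4-C3 has made and the share of its change in bond order that O8-C9 has made, all at the transition state. For the methoxy member on its own, O8-C9 and C4-C3 are about equally far along at the transition state of the methoxy member.

How evenly do the two new bonds change within each member? The synchronicity at the transition state of the methoxy member, 0.98, is larger than that at the transition state of the isopropyl member, 0.77. As for the position along the path, the transition state is early in both members.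

Where does the step end? The reaction energy in electronic energy between the separate, relaxed molecules of the two sides at ωB97M-V/def2-TZVP//B3LYP-D3(BJ)/def2-SVP in the gas phase for the isopropyl member, -67.6 kcal/mol, and that for the methoxy member, -68.5 kcal/mol, are about the same.

One comparison of barriers remains, for you to set beside the pair above. The barrier in electronic energy above the separated molecules at B3LYP-D3(BJ)/def2-SVP in the gas phase for the isopropyl member, -12.7 kcal/mol, is higher than that for the methoxy member, -13.9 kcal/mol.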